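Looking at `CC(=O)N(C)[C:7]1=[CH:9][C@@H:5](C)[S:1](=O)(=O)[CH2:6]1>>CC(=O)N(C)[C:7](/[CH:9]=[CH:5]\C)=[CH2:6].O=[S:1]=O`, which bonds have to change, and what sits on each atom involved?

Two bonds have to break, C5-S1 and C6-S1, and no bond forms between atoms that were unconnected. The step drawn here, read from left to right, is a cheletropic loss of sulfur dioxide from a 3-sulfolene to a diene.

Take the reactant atom by atom. It is a five-membered ring of C7, C9, C5, S1 and C6. S1 carries two doubly bonded oxygens, and its two ring neighbours are C5 and C6. C6 is a methylene carbon that links S1 to C7. C5 is a stereocentre: it bears one hydrogen and a methyl group, and it links S1 to C9. C9 bears one hydrogen and is joined to C7 by the ring's double bond. C7 bears no hydrogen, and its substituent outside the ring is a nitrogen. That nitrogen carries a methyl group and an acetyl group, and this amide unit is untouched in the drawn step.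

Now the changes among the carbons. Once C5-S1 and C6-S1 are broken, the ring is open. C5-C9 rises to a double bond. C7-C6 rises to a double bond. C9-C7 drops to a single bond. In the open-chain diene, C6 is a terminal methylene on C7, and C7 still bears the amide nitrogen. C5 now bears its hydrogen and methyl group on a double bond and is a stereocentre no longer, with the methyl group and C7 drawn cis across C5-C9. S1 and its two oxygens make up the second product, sulfur dioxide.

In this class one molecule passes through the saddle point; level, geometries and harmonic frequencies: B3LYP-D3(BJ)/def2-SVP, gas phase; both barriers count from the reactant at its lowest located minimum. Added here is the change in zero-point energy, the energy that a molecule's vibrations keep even at absolute zero. A correction of -2.4 kcal/mol leads from 23.7 kcal/mol in electronic energy to 21.3 kcal/mol with zero-point energy. 488 reactions counted for the class: a median correction of -2.0 kcal/mol, four in five between -2.2 kcal/mol and -1.7 kcal/mol. Among these reactions a correction of -2.0 kcal/mol brought the electronic barrier to the one with zero-point energy, within a margin of 0.3 kcal/mol, in at least four cases in five. What the median correction gives here, 21.7 kcal/mol, misses the computed 21.3 kcal/mol by 0.4 kcal/mol: outside the margin. B3LYP-D3(BJ)/def2-SVP puts this step's electronic barrier too low: on the same geometries ωB97M-V/def2-TZVP gives 38.6 kcal/mol.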